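Notes to self on the silyl shift around the ethoxy ring. As drawn, `CCO[C:2]1=[CH:4][CH:5]=[CH:7][C@@H:6]1[Si:1](C)(C)C` is a five-membered carbon ring. Going round it: C6, C2, C4, C5, C7, and back to C6. C6 is the saturated ring carbon, and it carries the trimethylsilyl group and one hydrogen. Its two ring neighbours are C2 and C7. C2 bears the ethoxy group and no hydrogen, while C7 bears a single hydrogen. The rest of the ring is a diene: C2 is double-bonded to C4, C5 is double-bonded to C7, and C4 and C5 each carry one hydrogen.

Both paths start from this one structure, and in both Si1-C6 breaks. Each path breaks one bond and forms one bond, while the two ring double bonds shift. What differs is the carbon that receives the silicon. On path 1, Si1-C7 forms, and the whole change reads `CCO[C:2]1=[CH:4][CH:5]=[CH:7][C@@H:6]1[Si:1](C)(C)C>>CCO[C:2]1=[CH:6][C@@H:7]([Si:1](C)(C)C)[CH:5]=[CH:4]1`. On this path C6-C2 and C5-C4 rise to a double bond, while C7-C5 and C4-C2 drop to a single bond. The ethoxy carbon stays in a double bond, now with C6 as its partner, and C7 holds the silicon and its hydrogen in `CCO[C:2]1=[CH:6][C@@H:7]([Si:1](C)(C)C)[CH:5]=[CH:4]1`. On path 2, Si1-C2 forms, and the change reads `CCO[C:2]1=[CH:4][CH:5]=[CH:7][C@@H:6]1[Si:1](C)(C)C>>CCO[C@@:2]1([Si:1](C)(C)C)[CH:4]=[CH:5][CH:7]=[CH:6]1`. On this path C6-C7 and C4-C5 rise to a double bond, while C2-C4 and C5-C7 drop to a single bond. C2 then carries both the silicon and the ethoxy group in `CCO[C:2]1([Si:1](C)(C)C)[CH:4]=[CH:5][CH:7]=[CH:6]1`. C6 keeps its hydrogen in both products.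

The forecaster reasoned that path 1 would leave the ethoxy group on the diene. It thought that the oxygen lone pair would then stay conjugated with the double bonds throughout. For path 2 the forecaster pictured a receiving carbon that would turn saturated and hold both the oxygen and the silyl group. It reasoned that the lone pair would be pulled out of conjugation with the diene. The forecaster expected that pressure between the ethoxy group and the methyl groups on silicon would build as the new bond formed. The forecaster judged that the path 2 product would be the less stable isomer and that its transition state would sit higher. The forecaster expected that path 1 would have the lower barrier. It also guessed a size for the gap between the two barriers.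

Energies are given in electronic energy at ωB97M-V/def2-TZVP//B3LYP-D3(BJ)/def2-SVP in the gas phase, unless something else is named, and a barrier is counted from the reactant at its lowest located minimum. The blind forecast that path 1 would have the lower barrier holds: the barrier in electronic energy above the reactant at its lowest located minimum at ωB97M-V/def2-TZVP//B3LYP-D3(BJ)/def2-SVP in the gas phase on path 1, 18.2 kcal/mol, is lower than that on path 2, 21.4 kcal/mol. On the size of the gap, the blind forecast of 3.0 kcal/mol for the gap by which path 1 would lie below the other, both barriers taken in electronic energy above the reactant at its lowest located minimum at ωB97M-V/def2-TZVP//B3LYP-D3(BJ)/def2-SVP in the gas phase, came out 0.2 kcal/mol too small, which counts as a hit.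

Setting the two transition states side by side, the barrier in electronic energy above the reactant at its lowest located minimum at ωB97M-V/def2-TZVP//B3LYP-D3(BJ)/def2-SVP in the gas phase of path 2 lies 3.2 kcal/mol above that of path 1. Path 1 is favoured over path 2, of the paths computed.

A note on terms for the rest of these notes: by bond order is meant the Wiberg bond order in the IAO basis, by charge the IAO charge, at B3LYP-D3(BJ)/def2-SVP. What do the two transition states look like? The transition state is central in both paths. The two paths are about the same in the mean share of their change in bond order that the two forming and breaking bonds have made, the charge on Si1, the charge on C6 and the synchronicity, all at the transition state. For the two bonds at silicon on the first path, at the transition state of path 1, Si1-C6 and Si1-C7 are about equally far along.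

The receiving carbons differ in what they carry, the ethoxy group on C2 and a hydrogen on C7. The calculation has C7 with a charge of -0.26 e at the transition state of path 1 and C2 with a charge of 0.10 e at the transition state of path 2.

Then the two products. The reaction energy in electronic energy between the separate, relaxed molecules of the two sides at ωB97M-V/def2-TZVP//B3LYP-D3(BJ)/def2-SVP in the gas phase on path 1, 0.7 kcal/mol, is lower than that on path 2, 11.5 kcal/mol.

One last pair of barriers for these notes: the barrier in electronic energy above the reactant at its lowest located minimum at B3LYP-D3(BJ)/def2-SVP in the gas phase on path 2, 22.7 kcal/mol, is higher than that on path 1, 19.7 kcal/mol.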